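At the reactant end of the path, before any bond has started to change, two separate molecules are present: `Cl[C:5]#[N+:2][O-:7]` and `COC(=O)[C:8]#[C:3]C(F)(F)F`. The other end of the path holds one molecule, `COC(=O)[c:8]1[c:5](Cl)[n:2][o:7][c:3]1C(F)(F)F`. The step drawn here, read from left to right, is a 1,3-dipolar cycloaddition of a nitrile oxide to an alkyne.

What is each molecule at the start? In the chlorine-bearing molecule, three atoms form a chain, C5, N2 and O7. C5 is joined to N2 by a triple bond, and N2 is joined to O7 by a single bond. N2 carries a formal positive charge and O7 a formal negative charge. The other molecule has a triple bond between C8 and C3 and carries no formal charges.

Which groups stand at the reacting atoms? Chlorine stands on C5. The carbonyl carbon of a methyl ester group stands on C8, and a trifluoromethyl group stands on C3. The triple bond C8-C3 therefore carries a group at each end and has no hydrogen on it. N2 and O7 carry no further group.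

Which bonds are new? Two bonds form in the same step: C5-C8 joins the chlorine-bearing carbon to the ester-bearing carbon, and O7-C3 joins the oxygen to the carbon that bears the trifluoromethyl group. Each end of the three-atom chain thus gains a bond to one end of the triple bond.

Which bonds already present are touched? None of them breaks. N2-O7, C5-N2 and C8-C3 all stay in place, and each goes down in bond order between the two ends of the path.

What stands at the product end? The atoms C8, C5, N2, O7 and C3 make up a drawn ring of five atoms, and C3 closes back onto C8. The formal charges are gone. Chlorine remains on C5, the ester group on C8 and the trifluoromethyl group on C3, so the ester-bearing carbon lies between the other two substituted ring carbons.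

What lies between the two ends? The path passes through one saddle point, where the reacting atoms C5, N2, O7, C3 and C8 form a ring of five atoms. How high is that saddle point, and how far along the path does it lie?

At B3LYP-D3(BJ)/def2-SVP in the gas phase: electronic energies, counted from the complex of the two partners; a bond's progress is the share made of its change in Wiberg bond order between the path's two ends. The step has a barrier of 9.1 kcal/mol and a reaction energy of -86.7 kcal/mol. The saddle point in numbers: C5-C8 2.33 Å (bond order 0.20) and O7-C3 2.26 Å (bond order 0.20). There the two forming bonds have come 16% of their way on the mean; in its class, 118 steps computed alike, the median is 18% and eight of ten lie between 16% and 20%: this step lies at the lower edge of that span, within a point of its end. Cut in two at their median reaction energy, -76.2 kcal/mol, these steps part so: the more downhill half has its saddle points at a median of 17%, the other half at 19%: in this class the bonds have come less far at the saddle points of the more downhill steps; this step is of the more downhill half. Three classes computed alike, in the order of their median reaction energies, each with that median and with the median of how far the bonds have come at its saddle points: this step's class, 118 steps: -76.2 kcal/mol, 18%; a hetero-Diels-Alder reaction of a heterodiene with an alkene, 165 steps: -29.0 kcal/mol, 35%; a loss of carbon dioxide from a 1,3,4-oxathiazol-2-one to a nitrile sulfide, 44 steps: +8.6 kcal/mol, 62%. A next step of this step's class has 2 points to allow for around the class's median: eight of ten or more of its steps keep within that; less far the more downhill that next step is.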